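At the reactant end of the path no bond has yet changed, and the discussion can start from the structures alone. The reaction as drawn is `COC(=O)[N-:7][N+:9](C)=[CH2:6].CC(=O)O[CH:4]=[CH2:1]>>COC(=O)[N:7]1[N:9](C)[CH2:6][CH2:1][C@H:4]1OC(C)=O`. The step drawn here, read from left to right, is a 1,3-dipolar cycloaddition of an azomethine imine to an alkene.

The dipole is `COC(=O)[N-:7][N+:9](C)=[CH2:6]`. Its middle atom is N9, which carries the formal positive charge and a methyl group and is double-bonded to the methylene carbon C6. Its other terminus is N7, which carries the formal negative charge and the methoxycarbonyl group. The alkene is `CC(=O)O[CH:4]=[CH2:1]`. It has a methylene end at C1, while C4 bears the acetoxy group through oxygen.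

The drawing fixes the bookkeeping. Two bonds form: C6-C1 joins the carbon terminus of the dipole to the methylene end of the alkene, and N7-C4 joins the nitrogen terminus to the carbon that bears the acetoxy group. C6-N9 drops to a single bond, and C1-C4 drops to a single bond. The product, `COC(=O)[N:7]1[N:9](C)[CH2:6][CH2:1][C@H:4]1OC(C)=O`, holds a five-membered ring with two adjacent nitrogen atoms, and it carries no formal charges. In that ring, N7 keeps its methoxycarbonyl group, N9 keeps its methyl group and C4 keeps its acetoxy group, while C6 and C1 stand as neighbouring methylene groups. The case discussed here is the exo transition state.

The setting, unless another is named: electronic energy, B3LYP-D3(BJ)/def2-SVP, the gas phase, with a barrier measured from the complex of the two partners. By bond order is meant the Wiberg bond order in the IAO basis, by charge the IAO charge.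

Along the path, the atoms to watch are C6 with C1 and N7 with C4. Once 24% of the stretch of the path in which the bonds change lies behind, the electronic energy at B3LYP-D3(BJ)/def2-SVP in the gas phase has come to 7.7 kcal/mol above the complex of the two partners; C6-C1 measures 2.49 Å (bond order 0.15), N7-C4 measures 2.48 Å (0.12).

Where does the transition state lie? 39% of the stretch of the path in which the bonds change lies before the transition state.

How far have the forming bonds come at that saddle point? The two forming bonds have made 29% of their change in bond order at the transition state, on average: by that measure (under 40% early, over 60% late) it is early; where it lies on the way, in per cent of the stretch, is another measure.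

How high is the saddle point? The calculation gives a barrier that comes to 9.7 kcal/mol above the complex of the two partners, in electronic energy at B3LYP-D3(BJ)/def2-SVP in the gas phase. Right beside it stands a barrier that comes to 13.5 kcal/mol above the complex of the two partners, in electronic energy at ωB97M-V/def2-TZVP//B3LYP-D3(BJ)/def2-SVP in the gas phase.

The path has a single stage.

Beyond the saddle point, the bonds to read are again C6-C1 and N7-C4. Once 75% of the stretch of the path in which the bonds change lies behind, the electronic energy at B3LYP-D3(BJ)/def2-SVP in the gas phase has come to 11.0 kcal/mol below the complex of the two partners; C6-C1 measures 1.61 Å (bond order 0.92), N7-C4 measures 1.96 Å (0.63). At 75% of that stretch the path is not yet at its end: the energy there lies 30.7 kcal/mol above the minimum at the product end of the path. The step as a whole has a reaction energy of -41.7 kcal/mol between the minima at the two ends of the path, in electronic energy at B3LYP-D3(BJ)/def2-SVP in the gas phase.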